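`O=[C:1]([CH:2]=[N+:9]=[N-:5])[CH2:4]C1CC1>>[N:5]#[N:9].O=[C:1]=[CH:2][CH2:4]C1CC1`

`Cl[CH2:4][C:1]([CH:2]=[N+:9]=[N-:5])=[O:6]>>[N:5]#[N:9].Cl[CH2:4][CH:2]=[C:1]=[O:6]`

The two reactions shown share their class: either one, taken from left to right as drawn, is a Wolff rearrangement.

The single change between the two structures is the group on C4: a cyclopropyl group in the cyclopropyl member, a chlorine atom in the chloro member. The left-hand side of each reaction holds one molecule, a diazo ketone, in which the carbonyl carbon C1 stands between C4 and C2, and C2 carries the diazo unit of N9 and N5. The right-hand side holds two molecules: dinitrogen, made up of N9 and N5, and a ketene, in which C2 stands between C4 and C1. In both members C4-C2 forms as a new bond, while C4-C1 breaks and C2-N9 breaks. C1-C2 rises to a double bond, and N9-N5 rises to a triple bond. On each side the changed group sits directly on C4, itself an atom whose bonds change.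

The level B3LYP-D3(BJ)/def2-SVP and electronic energy are common to the four reaction energies; which member has the lower, that is the more negative, reaction energy is said only for differences above 1.0 kcal/mol; in the solvent model no structure is relaxed again: reactants and products stand as optimised in the gas phase; a reaction energy is, for both members, the difference between the separate, relaxed molecules of the two sides, left-hand side subtracted from right-hand side.

In the gas phase, -22.2 kcal/mol is computed as the reaction energy of the cyclopropyl member, -22.8 kcal/mol as that of the chloro member; with a difference of 0.6 kcal/mol no lower member is named.

The reaction energies in a conductor-like polarizable continuum model of acetonitrile are -18.9 kcal/mol (the cyclopropyl member) and -21.7 kcal/mol (the chloro member): the chloro member is lower in reaction energy by 2.8 kcal/mol.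

On paper, the chloro member's reaction forwards and the cyclopropyl member's backwards add up to an exchange, whose energy is the chloro member's reaction energy less the cyclopropyl member's.

Between the gas phase and the conductor-like model of acetonitrile the shifts in reaction energy are +3.3 kcal/mol for the cyclopropyl member, +1.1 kcal/mol for the chloro member; the difference reads -0.6 kcal/mol in the gas phase and -2.8 kcal/mol in the conductor-like model of acetonitrile and so changes by 2.2 kcal/mol.

From 108 reactions of this class 135 pairs were formed and counted: signs aside, the median is 2.5 kcal/mol for a reaction energy's shift and 0.6 kcal/mol for a difference's change, and 1.0 kcal/mol bounds the change in eight pairs out of ten; ranking is possible in the gas phase for 63 pairs: in the conductor-like model of acetonitrile the ranking comes out the same in 50, opposite in none, too close to call in 13; this pair is one of the pairs counted for the class.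

For a pair of the class that was not counted, the difference in the gas phase is kept as the estimate in the conductor-like model of acetonitrile, with 1.0 kcal/mol either way covering eight cases out of ten; in 50 of the 63 ranked pairs the lower member stays the same; single reaction energies are shifted at least twice as much, 2.5 kcal/mol against 0.6 kcal/mol in the median; the counts compare one setting with the other and give no verdict on the continuum model.

The rule, applied to this pair, misses by 2.2 kcal/mol, outside the 1.0 kcal/mol allowed; no ranking can be given in the gas phase; in the conductor-like model of acetonitrile the chloro member is the lower.

How often such an estimate holds was counted on some computed cases of the class; for further cases it may hold less often.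

B3LYP-D3(BJ)/def2-SVP puts the gas-phase reaction energies too high: on the same geometries ωB97M-V/def2-TZVP gives -33.3 kcal/mol for the cyclopropyl member and -34.3 kcal/mol for the chloro member.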